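What does the step `CC(=O)[N-:1][N+:9](C)=[CH2:8].N#C[CH:5]=[CH2:7]>>CC(=O)[N:1]1[N:9](C)[CH2:8][C@@H:5](C#N)[CH2:7]1` do to the atoms and bonds of its two reactants? An acetyl group sits on N1, which carries the formal negative charge, and a methyl group sits on N9, which carries the formal positive charge. N1 and N9 are bonded to each other, and N9 is double-bonded to the methylene end C8. In the other reactant, a cyano group sits on C5, which also bears one hydrogen and is double-bonded to the methylene end C7. The step drawn here, read from left to right, is a 1,3-dipolar cycloaddition of an azomethine imine to an alkene. Two bonds form: C8-C5 joins the methylene end of the azomethine imine to the cyano-bearing carbon of the alkene, and N1-C7 joins the acetyl-bearing nitrogen to the methylene end of the alkene. C8-N9 drops to a single bond, and C5-C7 drops to a single bond. The product `CC(=O)[N:1]1[N:9](C)[CH2:8][C@@H:5](C#N)[CH2:7]1` is one neutral molecule with a five-membered ring made of N1, N9, C8, C5 and C7, and neither nitrogen carries a formal charge. C5 is a stereocentre, drawn with one configuration. A reaction energy is the difference between the separate, relaxed molecules of the two sides; one set of geometries, optimised at B3LYP-D3(BJ)/def2-SVP, serves both levels; electronic energies in the gas phase are used throughout. From B3LYP-D3(BJ)/def2-SVP to B3LYP-D3(BJ)/def2-TZVP this step's reaction energy goes from -45.8 kcal/mol to -38.2 kcal/mol: the reaction energy shifts by +7.6 kcal/mol. For this class (238 counted steps), shifts run from +8.0 kcal/mol to +10.1 kcal/mol in eight cases of ten, with a median of +8.8 kcal/mol; among those counted, this step lies under that span. With a further step of this class in hand, add 8.8 kcal/mol to the value at B3LYP-D3(BJ)/def2-SVP, and the result estimates its reaction energy at B3LYP-D3(BJ)/def2-TZVP, with a margin of 1.3 kcal/mol, that span's farthest reach from its median; such a margin covers the move from one level to the other and says nothing of the error left at the second. Applied to this step, the rule turns -45.8 kcal/mol into -37.0 kcal/mol (plus 8.8 kcal/mol); at B3LYP-D3(BJ)/def2-TZVP the calculation gives -38.2 kcal/mol; the difference, 1.2 kcal/mol, is inside the margin; since the margin is the span's longer side, a step beyond the end nearer the median can still lie inside it.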